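`C[N:7]1[C:1](=O)[CH2:2][C@:5]1(C)c1cccc(C(F)(F)F)c1`

The bonds at issue are C2-C1 and C5-N7, drawn in `C[N:7]1[C:1](=O)[CH2:2][C@:5]1(C)c1cccc(C(F)(F)F)c1>>C[N:7]=[C:1]=O.C[C:5](c1cccc(C(F)(F)F)c1)=[CH2:2]`.

The step drawn here, read from left to right, is a [2+2] cycloreversion of a beta-lactam to an alkene and an isocyanate.

What stands on the left? The left side is one molecule, the beta-lactam `C[N:7]1[C:1](=O)[CH2:2][C@:5]1(C)c1cccc(C(F)(F)F)c1`, which holds a four-membered ring. That ring runs from N7 to the carbonyl carbon C1, on to the methylene carbon C2, then to the quaternary carbon C5 and back to N7.

What stands on the right? The right side has two molecules, methyl isocyanate `C[N:7]=[C:1]=O` and the alkene `[CH2:2]=[C:5](C)c1cccc(C(F)(F)F)c1`. The isocyanate contains N7 and C1, and the alkene contains C2 and C5.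

Which bonds are gone, and which are new? C2-C1 breaks and C5-N7 breaks, and these are opposite edges of the ring. C2-C5 rises to a double bond, the one of the alkene. N7-C1 rises to a double bond, the one of the isocyanate. No pair of atoms is newly joined, since C2-C5 and N7-C1 are ring bonds on the left already.

What sits at the reacting atoms? N7 carries a methyl group. C1 carries the carbonyl oxygen. C2 carries two hydrogens and becomes the methylene end of the alkene. C5 carries a methyl group and a phenyl ring with a trifluoromethyl group in the meta position. C5 is a stereocentre on the left side and an alkene carbon on the right.

For both reaction energies the reactant side's energy is taken off the product side's: a difference between the separate, relaxed molecules of the two sides; the class is one in which one molecule becomes two; energies, geometries and harmonic frequencies alike come from B3LYP-D3(BJ)/def2-SVP, gas phase; free energies are for ideal gases at 298.15 K, each species at 1 atm; the entropy term of a correction is minus that temperature times the change of entropy, so a loss of entropy gives it a plus sign.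

This step has an electronic reaction energy of 17.9 kcal/mol; in free energy it stands at 0.6 kcal/mol: a correction of -17.3 kcal/mol.

Where one molecule moved and turned freely there are two, and some vibration has become free motion: the entropy term alone comes to -15.0 kcal/mol; zero-point energy and thermal enthalpy account for the other -2.3 kcal/mol of the correction.

Class aside, over 8,900 computed steps in which one molecule becomes two, none larger than 27 non-hydrogen atoms, the middle one of the corrections is -15.2 kcal/mol; four in five stay between -17.1 kcal/mol and -13.4 kcal/mol; for a similar step of a class not counted here the rule by the count of molecules says: take 15.2 kcal/mol off its electronic reaction energy; margin 1.9 kcal/mol. The margin is too narrow for some kinds of splitting, though, which take off about 18 kcal/mol.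

Taken by itself, this class has 46 counted steps with a median correction of -16.8 kcal/mol, and -17.9 kcal/mol to -16.2 kcal/mol holds four in five; this step lies inside that range.

The class's rule gives a further step's reaction energy in free energy as its electronic reaction energy less 16.8 kcal/mol, and its margin is 1.1 kcal/mol (how far that range reaches from its median: at least four in five of the counted steps stay within that margin); such a margin covers the correction alone and says nothing of how accurate either reaction energy is.

For this step the count of molecules alone leads to 2.7 kcal/mol, the calculation to 0.6 kcal/mol: a gap of 2.1 kcal/mol, outside the count's margin of 1.9 kcal/mol.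

With the class's median instead, 17.9 kcal/mol less 16.8 kcal/mol makes 1.1 kcal/mol, 0.5 kcal/mol away from the computed 0.6 kcal/mol, inside the class's margin of 1.1 kcal/mol; on this step the class's rule is the closer of the two.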